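Question: describe how `[H]/[C-]=C(\OC)[N@@H+](C)OC` comes apart into `C#COC` and `CNOC`, following the changing bonds and the energy along the reaction path.

The answer starts from the structures as drawn. In the labelled reactant `[H]/[C-:5]=[C:3](\OC)[N@@H+:6](C)OC`, C3 carries three neighbours: the carbon C5, a methoxy group through its oxygen, and the nitrogen N6. C5 is drawn with a negative formal charge, holds one hydrogen and is joined to C3 by a double bond. N6 is drawn with a positive formal charge and has four substituents: C3, a methyl group, a methoxy group through its oxygen, and one hydrogen. The molecule as a whole is neutral, with the two formal charges separated by C3.

The products tell which bonds must change. In `CO[C:3]#[CH:5]` the atoms C3 and C5 are still joined, C3 keeps its methoxy group and C5 keeps its hydrogen, while the nitrogen is gone from C3. In `CO[NH:6]C` the nitrogen N6 keeps its methyl group, its methoxy group and its hydrogen, and both fragments are drawn free of formal charges. So N6-C3 breaks, and this is the only bond that is cut. The link C3-C5, drawn double in the reactant, is drawn triple in the alkyne product. No hydrogen moves and no new bond between atoms that were apart is made.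

Three questions are open. How does the path run from one end to the other? Where on it does the transition state lie? How high is the barrier?

Two conventions come in here. For the bonds, by bond order is meant the Wiberg bond order in the IAO basis, by charge the IAO charge. For the energies, energies are given in electronic energy at B3LYP-D3(BJ)/def2-SVP in the gas phase, unless something else is named, and a barrier is counted from the minimum at the reactant end of the path.

On the course of the path, the calculation finds that the path runs in one stage.

The place to look at in the molecule is the link between the ammonium nitrogen and C3. The calculation gives its state near the start of the change: 3% into the stretch of the path in which the bonds change, the electronic energy at B3LYP-D3(BJ)/def2-SVP in the gas phase stands at 4.2 kcal/mol above the minimum at the reactant end of the path; N6-C3 is 1.55 Å long (bond order 0.81).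

Where is the top of the path? According to the calculation, the transition state lies at 36% of the stretch of the path in which the bonds change. A second statement concerns its character: judged by how far the bond changes have come, the transition state is central.

The height of that top is the next thing to ask about. The calculation gives a barrier of 9.2 kcal/mol in electronic energy above the minimum at the reactant end of the path at B3LYP-D3(BJ)/def2-SVP in the gas phase. On the same geometries, the second method gives a barrier of 11.0 kcal/mol in electronic energy above the minimum at the reactant end of the path at ωB97M-V/def2-TZVP//B3LYP-D3(BJ)/def2-SVP in the gas phase.

What remains is to see where nitrogen and carbon stand beyond the top of the path, again by the length and bond order of the link between them and by the energy there. The calculation places the system as follows in the middle of the change: 50% into the stretch of the path in which the bonds change, the electronic energy at B3LYP-D3(BJ)/def2-SVP in the gas phase stands at 8.0 kcal/mol above the minimum at the reactant end of the path; N6-C3 is 2.02 Å long (bond order 0.29).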